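A: Here is the step: `C[C:9](=[CH2:5])[CH2:4][O:7][S@:8](=O)c1ccc(F)cc1>>C[C:9]([CH2:5][S:8](=O)(c1ccc(F)cc1)=[O:7])=[CH2:4]`. C4 is a methylene carrying O7, C5 is the methylene end of the double bond, and C9 between them bears a methyl group. S8 carries O7, another oxygen and an aryl ring with a fluorine on it.

B: Which bonds have to change?

A: C5-S8 forms and C4-O7 breaks. In the drawing, C9-C4 rises to a double bond, C5-C9 drops to a single bond and O7-S8 rises to a double bond. The step drawn here, read from left to right, is a [2,3] rearrangement of an allyl sulfinate to an allyl sulfone. For the bookkeeping, by bond order is meant the Wiberg bond order in the IAO basis, by charge the IAO charge.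

B: So what is open? Does sulfur reach C5 while O7 still holds on to C4? How far apart are these atoms at the saddle point?

A: At the transition state the reacting atoms form a ring of five atoms: C4, O7, S8, C5 and C9. The optimised structure has 2.55 Å for C5-S8 and 2.07 Å for C4-O7 at the transition state. The breaking bond starts from C4-O7 measuring 1.44 Å at the reactant end of the path, and the new bond ends at C5-S8 measuring 1.84 Å at the product end of the path.

B: How far has each bond come?

A: C4-O7 has covered 62% of the way to its product bond order at the transition state, while C5-S8 has covered 28% of the way to its product bond order. Along the path C5-S8 lags behind C4-O7, and along the path the bonds change in one stage. The transition state is central.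

B: Where does the charge go as C4-O7 opens?

A: O7 goes from -0.57 e on O7 at the reactant end of the path to -0.75 e on O7 at the transition state. S8 goes from 1.24 e on S8 at the reactant end of the path to 1.44 e on S8 at the transition state.

B: How high is the climb to that point?

A: Energies are given in free energy (low modes after Grimme, 1 atm) at B3LYP-D3(BJ)/def2-SVP in the gas phase and a barrier is counted from the reactant at its lowest located minimum, unless something else is named. In the calculation, one set of structures, the saddle point and the minima on both sides as optimised at B3LYP-D3(BJ)/def2-SVP, gives a barrier in free energy (low modes after Grimme, 1 atm) above the reactant at its lowest located minimum in the gas phase of 35.8 kcal/mol at B3LYP-D3(BJ)/def2-SVP, 39.4 kcal/mol at M06-2X/def2-TZVP, 32.1 kcal/mol at PBE0-D3(BJ)/def2-TZVP and 40.8 kcal/mol at ωB97X-D/6-311+G(d,p).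

B: Does a continuum of acetonitrile change the height?

A: The barrier, counted from the reactant at its lowest located minimum, falls by 2.6 kcal/mol on the way from the gas phase into the SMD (solvation model based on density) continuum model of acetonitrile, at B3LYP-D3(BJ)/def2-SVP, in electronic energy.

B: And where does the step end?

A: The calculation closes it with a 4.0 kcal/mol reaction energy at B3LYP-D3(BJ)/def2-SVP in the gas phase, in free energy (low modes after Grimme, 1 atm), between the reactant and the product, each at its lowest located minimum. Oxidised sulfur needs a larger basis than def2-SVP. For steps of this kind the more reliable ωB97M-V/def2-TZVP puts the reaction energy about 14 kcal/mol lower than B3LYP-D3(BJ)/def2-SVP does, which would make it about -10 kcal/mol in free energy for this step. In free energy the step is therefore downhill, not uphill.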